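`C1COC([CH2:8][OH:7])O1.C1CC1[CH:9]=[O:1]>>C1COC([CH:8]=[O:7])O1.C1CC1[CH2:9][OH:1]`

`COC[CH2:8][OH:7].C1CC1[CH:9]=[O:1]>>COC[CH:8]=[O:7].C1CC1[CH2:9][OH:1]`

The two reactions drawn here belong to one class: read from left to right, each is an uncatalysed transfer of two hydrogens from an alcohol to a carbonyl group.

The one change between the two structures is the group on C8: the 1,3-dioxolan-2-yl member carries a 1,3-dioxolan-2-yl group there, and the methoxymethyl member carries a methoxymethyl group. The first of these groups is a five-membered ring with two oxygen atoms, joined through the carbon between those oxygens. The second is an open chain, a methylene carbon bearing a methoxy oxygen. Each group stands directly on C8, an atom that loses a bond in the reaction. Each alcohol has O7 on C8, with H7 on O7 and H8 on C8. The partner in both members is cyclopropanecarbaldehyde, a cyclopropane ring bearing C9, which is double-bonded to O1. In both members H8 passes from C8 to C9: H8-C8 breaks and H8-C9 forms. H7 passes from O7 to O1: O7-H7 breaks and H7-O1 forms. C8-O7 rises to a double bond, and C9-O1 drops to a single bond. Each alcohol becomes an aldehyde with C8 as its carbonyl carbon, the changed group still attached, and the partner becomes cyclopropylmethanol in both members.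

One set of geometries, from the gas phase, serves both media; a gap is called only where it is larger than 1.0 kcal/mol; the barriers are told in electronic energy, all of them at B3LYP-D3(BJ)/def2-SVP; for either member a barrier is the height above the separated molecules.

The 1,3-dioxolan-2-yl member's barrier stands at 23.1 kcal/mol and the methoxymethyl member's at 24.4 kcal/mol in the gas phase, a gap of 1.3 kcal/mol with the 1,3-dioxolan-2-yl member as the lower.

The barriers in a conductor-like polarizable continuum model of toluene are 24.0 kcal/mol for the 1,3-dioxolan-2-yl member and 25.1 kcal/mol for the methoxymethyl member; between the two lies a gap of 1.1 kcal/mol, the 1,3-dioxolan-2-yl member being the lower.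

The barriers move by +0.9 kcal/mol for the 1,3-dioxolan-2-yl member and by +0.7 kcal/mol for the methoxymethyl member between the gas phase and the conductor-like model of toluene; with its sign, as the methoxymethyl member's barrier less the 1,3-dioxolan-2-yl member's, the gap reads +1.3 kcal/mol and then +1.1 kcal/mol: a move of 0.2 kcal/mol.

For the 250 pairs counted in this class, which 226 reactions make up, by size, the median move is 1.4 kcal/mol for a barrier and 0.2 kcal/mol for a gap, and eight gaps of ten move by 0.5 kcal/mol or less; among the 136 pairs with a called gap in the gas phase the order is the same in the conductor-like model of toluene for 121, the other way round for none and too close to call for 15; this pair is among those counted.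

Where a further pair of the class comes in, take the gap in the gas phase as the estimate of the gap in the conductor-like model of toluene, usually to within 0.5 kcal/mol; against a gap's 0.2 kcal/mol, a barrier's own median move is 1.4 kcal/mol: twice as much or more; these numbers leave aside how near the continuum model comes to the truth.

With 0.2 kcal/mol, the move of this pair's gap lies within the 0.5 kcal/mol that eight of ten keep; the order of the two holds, with the 1,3-dioxolan-2-yl member the lower in the gas phase as in the conductor-like model of toluene.

How often such an estimate holds was counted on some computed cases of the class; for further cases it may hold less often.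

On the same geometries the more reliable ωB97M-V/def2-TZVP gives gas-phase barriers of 31.8 kcal/mol for the 1,3-dioxolan-2-yl member and 32.5 kcal/mol for the methoxymethyl member.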